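Which bonds between the labelled atoms have to be made and broken in `C/[N:4]=[N+:5](\C)[N-:1]C(=O)C(F)(F)F.CS[C:8]#[CH:3]>>CS[C:8]1=[CH:3][N:1](C(=O)C(F)(F)F)[N:5](C)[N:4]1C`, and how does the barrier of this step stand within its class?

As drawn, from left to right, this step is a 1,3-dipolar cycloaddition of an azimine to an alkyne.

Two bonds have to be made, N4-C8 and N1-C3, and no bond is drawn as broken. N4-N5 drops to a single bond, and C8-C3 drops to a double bond. The azimine is an open chain of three nitrogen atoms in the order N4, N5, N1. N4 carries a methyl group and is double-bonded to N5. N5, the middle atom, carries another methyl group and the formal positive charge. N1, the end atom, carries the formal negative charge and a trifluoroacetyl group, attached through its carbonyl carbon, which in turn bears the trifluoromethyl group. The other molecule is a terminal alkyne: C8 bears a methylthio group through sulfur, and C3 bears a hydrogen. The product is a neutral five-membered ring of N4, N5, N1, C3 and C8, with no formal charge on any atom. N4 ends with three single bonds, to its methyl group, to N5 and to C8, and N1 likewise, to the carbonyl carbon, to N5 and to C3.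

Barriers are told in electronic energy, at B3LYP-D3(BJ)/def2-SVP; barriers are heights above the separated molecules; nothing was optimised in a solvent model: the gas-phase geometries are kept, and the energy in such a model is computed on them as they are. For this step the calculation gives a barrier of 6.2 kcal/mol in the gas phase and of 10.1 kcal/mol in a conductor-like polarizable continuum model of toluene: a change of +3.9 kcal/mol. Taking the 406 counted steps of the class together, the barrier shifts by a median of +2.0 kcal/mol, in eight of ten steps by +0.8 kcal/mol to +3.3 kcal/mol; this step belongs to those counted and lies above that span. With a further step of the class in view, add 2.0 kcal/mol to its barrier in the gas phase to estimate the one in the conductor-like model of toluene; the margin that goes with the estimate is 1.3 kcal/mol (so far does the span reach from its median); the margin tells how well the one medium's barrier can stand in for the other's, nothing on the continuum model's accuracy; with 1.3 kcal/mol of margin on 2.0 kcal/mol, eight cases of ten share the sign of the shift, while its size runs from +0.8 kcal/mol to +3.3 kcal/mol. Taking this step as the case, 6.2 kcal/mol plus 2.0 kcal/mol is 8.2 kcal/mol, and the calculation in the conductor-like model of toluene has 10.1 kcal/mol, so that 1.9 kcal/mol lies between the two, outside the margin; without the 2.0 kcal/mol of the rule the gap is 3.9 kcal/mol. With the geometries unchanged, a better level, ωB97M-V/def2-TZVP, gives this step a gas-phase barrier of 13.4 kcal/mol.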